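`COc1cccc([C:8](=[O:2])/[CH:4]=[CH:5]\[O:7][SiH3:1])c1`

The reactant carries a silyl group on O7, the oxygen bonded to C5 at one end of the C4-C5 double bond. C4 is joined to the carbonyl carbon C8, which bears O2 and a benzene ring with a methoxy group at the meta position. The step as drawn is `COc1cccc([C:8](=[O:2])/[CH:4]=[CH:5]\[O:7][SiH3:1])c1>>COc1cccc(/[C:8]([O:2][SiH3:1])=[CH:4]/[CH:5]=[O:7])c1`. As drawn, from left to right, this step is a 1,5-shift of a silyl group between the two oxygens of a silyl enol ether of a 1,3-dicarbonyl compound. Reading the two sides against each other, O2-Si1 forms and O7-Si1 breaks. In the same step C8-C4 rises to a double bond and C5-O7 rises to a double bond, while O2-C8 drops to a single bond and C4-C5 drops to a single bond. In the drawn product C8 is an enol ether carbon and C5 is an aldehyde carbon.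

The forecaster reasoned that the Z geometry of the enol double bond would keep O2 and O7 within reach of silicon at once. It expected silicon to be bound briefly to both oxygens. The forecaster thought that silicon would tolerate such an expanded coordination and that the lone pairs of O2 would be readily available. It concluded that the forming and breaking bonds should change in close coupling and in a single stage with no intermediate. The forecaster reasoned that the two oxygens were chemically similar and the exchange nearly degenerate in its bonding pattern, so the transition state should be central. The forecaster expected the small silyl group and the favourable cyclic arrangement to make this step facile.

Energies are given in electronic energy at B3LYP-D3(BJ)/def2-SVP in the gas phase, unless something else is named, and a barrier is counted from the minimum at the reactant end of the path. The bond orders are of Wiberg's kind, in the IAO basis and the charges are IAO charges. Consider Si1 between its two oxygens, O2 and O7: at 25% of the stretch of the path in which the bonds change the electronic energy at B3LYP-D3(BJ)/def2-SVP in the gas phase is 1.3 kcal/mol above the minimum at the reactant end of the path, with O2-Si1 at 2.12 Å (bond order 0.27), O7-Si1 at 1.77 Å (0.64).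

Where on the path does the transition state lie? The transition state comes at 57% of the stretch of the path in which the bonds change. As for its position, the blind forecast that the transition state would be central holds: the two forming and breaking bonds have made 50% of their change in bond order at the transition state, on average: by that measure (under 40% early, over 60% late) it is central; where it lies on the way, in per cent of the stretch, is another measure. The blind forecast that the path would run in one stage holds: along the path the bonds change in one stage. And the sequence of O2-Si1 and O7-Si1 along the path? The forecast that the two bonds would change together along the path is left without a verdict here.

How high is the transition state? The calculation gives a barrier in electronic energy above the minimum at the reactant end of the path at ωB97M-V/def2-TZVP//B3LYP-D3(BJ)/def2-SVP in the gas phase that comes to 5.6 kcal/mol. Beside it stands a barrier in electronic energy above the minimum at the reactant end of the path at B3LYP-D3(BJ)/def2-SVP in the gas phase that comes to 5.3 kcal/mol. The blind forecast of 18.0 kcal/mol for the barrier in electronic energy above the minimum at the reactant end of the path at B3LYP-D3(BJ)/def2-SVP in the gas phase lies 12.7 kcal/mol over the calculated value.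

Past the transition state, the atoms to watch are again O2 and O7 at Si1: at 98% of the stretch of the path in which the bonds change the electronic energy at B3LYP-D3(BJ)/def2-SVP in the gas phase is 1.1 kcal/mol above the minimum at the reactant end of the path, with O2-Si1 at 1.74 Å (bond order 0.67), O7-Si1 at 2.30 Å (0.19). The calculation finds a 0.9 kcal/mol reaction energy in electronic energy between the minima at the two ends of the path at B3LYP-D3(BJ)/def2-SVP in the gas phase.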